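`C[C:2]#[N+:4][O-:5].CC(=O)O[C:6]1=[CH:1]CCC1`

Bonds that have to be made: C2-C1 forms and O5-C6 forms. That is the whole list of new bonds; nothing is marked as breaking. The partners are `C[C:2]#[N+:4][O-:5]` and `CC(=O)O[C:6]1=[CH:1]CCC1`, and the product is `CC(=O)O[C@@:6]12CCC[C@@H:1]1[C:2](C)=[N:4][O:5]2`.

Reading the drawings. In the small partner C2 carries a methyl group and is triply bonded to N4, which bears the formal positive charge; O5 bears the negative one. In the other partner C6 carries the acetoxy group and is doubly bonded to C1, both inside a carbocycle of five atoms. In the product C2-N4 drops to a double bond and C1-C6 drops to a single bond. The formal charges on N4 and O5 are gone. C1 and C6 are shared by the old carbocycle and the new heterocycle, so the product is bicyclic, and both are stereocentres.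

At the saddle point the reacting atoms C1, C2, N4, O5 and C6 form a ring of five atoms.

Note to self on how the energies were obtained: the saddle point and the minima on both sides were optimised once, and every other level is a single point on those geometries. Convention for everything below: the level is B3LYP-D3(BJ)/def2-SVP in the gas phase and the energies are given in electronic energy, unless something else is named; a barrier is counted from the separated molecules.

Questions I want answered. How high is the barrier at the level that gave the geometries? What does each other level give for it? What is the reaction energy at the geometries' own level? What does the dispersion term do?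

Starting with the geometries' own level, the calculation finds a barrier in electronic energy above the separated molecules at B3LYP-D3(BJ)/def2-SVP in the gas phase that comes to 6.4 kcal/mol. On the same geometries, the next name on my list has a barrier in electronic energy above the separated molecules at B3LYP/def2-SVP//B3LYP-D3(BJ)/def2-SVP in the gas phase that comes to 15.2 kcal/mol. The name after that brings a barrier in electronic energy above the separated molecules at B3LYP/6-31G(d)//B3LYP-D3(BJ)/def2-SVP in the gas phase that comes to 14.3 kcal/mol. Next in my order of names comes a barrier in electronic energy above the separated molecules at ωB97X-D/def2-SVP//B3LYP-D3(BJ)/def2-SVP in the gas phase that comes to 10.3 kcal/mol. The remaining entry is a barrier in electronic energy above the separated molecules at ωB97M-V/def2-TZVP//B3LYP-D3(BJ)/def2-SVP in the gas phase that comes to 10.9 kcal/mol.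

Reaction energy, separate paragraph: for the geometries' own level I note a reaction energy in electronic energy between the separate, relaxed molecules of the two sides at B3LYP-D3(BJ)/def2-SVP in the gas phase that comes to -50.3 kcal/mol.

Now the shifts, same order. On the dispersion term: at B3LYP-D3(BJ)/def2-SVP, in electronic energy, the D3(BJ) dispersion term lowers the barrier, counted from the separated molecules, by 8.8 kcal/mol. Then in electronic energy in the gas phase, the change from B3LYP-D3(BJ)/def2-SVP to B3LYP/6-31G(d)//B3LYP-D3(BJ)/def2-SVP raises the barrier, counted from the separated molecules, by 7.9 kcal/mol. After that, in electronic energy in the gas phase, the change from B3LYP-D3(BJ)/def2-SVP to ωB97X-D/def2-SVP//B3LYP-D3(BJ)/def2-SVP raises the barrier, counted from the separated molecules, by 3.8 kcal/mol. Finally, in electronic energy in the gas phase, the change from B3LYP-D3(BJ)/def2-SVP to ωB97M-V/def2-TZVP//B3LYP-D3(BJ)/def2-SVP raises the barrier, counted from the separated molecules, by 4.4 kcal/mol. Outside that comparison, ωB97M-V/def2-TZVP, which benchmarks usually find more accurate, gives this step a reaction energy of -58.2 kcal/mol on the same geometries.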